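Exam question: in the step `c1(ccccc1)[C@@H]1OC[C@H]2O[C@@H](OC[C:4]#[CH:8])[C@H](O)[C@@H](O)[C@@H]2O1.C1(CCCCC1)[N:5]=[N+:1]=[N-:2]>>[n:1]1[n:2][c:4](CO[C@H]2[C@@H]([C@H]([C@H]3[C@@H](CO[C@@H](c4ccccc4)O3)O2)O)O)[cH:8][n:5]1C1CCCCC1`, which bonds change, what does the transition state look like, how large is the barrier, and where does the step finish?

Two bonds have to be made, C8-N5 and C4-N2, and the drawing shows none that has to be broken. As drawn in the reactants, C8-C4 is a triple bond, while N5-N1 and N1-N2 are double bonds; all three remain bonds in the product. In kind, the step is a cycloaddition of an azide to a terminal alkyne that gives the 1,4-triazole.

Next, the groups on the reacting atoms. In the substrate, C8 is the terminal alkyne carbon and carries one hydrogen, while C4 carries a methylene group bearing an ether oxygen. That oxygen is bonded to a carbon of a six-membered ring with two hydroxyl groups, and this ring is fused to a second six-membered ring with a phenyl group. In the cyclohexyl azide, N5 carries the cyclohexyl ring, N1 is the central nitrogen with the formal positive charge, and N2 is the terminal nitrogen with the formal negative charge and has no substituent. In the product, N5 is bonded to C8 and N2 to C4, so C4, C8, N5, N1 and N2 close a ring, with the hydrogen remaining on C8.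

Which of the two new bonds is the shorter one at the saddle point? In the calculation, C4-N2 at the saddle, 2.17 Å, is longer than C8-N5, 2.11 Å. For comparison, the product has C8-N5 at 1.35 Å at the path's end and a C4-N2 distance of 1.36 Å at the product end.

How much bonding does the saddle point hold? For this question, charges and Wiberg bond orders were taken from GFN2-xTB. The two new bonds have a C8-N5 bond order of 0.26 at the transition state and a C4-N2 bond order of 0.25. The two alkyne carbons share a C8-C4 bond order of 2.59. Within the azide chain, the computed structure has an N5-N1 bond order of 1.48 and an N1-N2 bond order of 2.09.

That leaves the energies: how high is the barrier, and where does the step finish? For these, counting starts at the isolated molecules, in gas-phase electronic energy. Behind both energies and geometries stands the neural network potential OrbMol v2. The potential mimics ωB97M-V in def2-TZVPD. Energies and geometries both include a correction from a small network taught on similar steps at the potential's target DFT level. The calculation gives the step a 17.6 kcal/mol barrier. For the step as a whole, it gives a -76.3 kcal/mol reaction energy, between the separated, relaxed molecules of the two sides. The barrier belongs to one starting conformer.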